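I look at what sits on the reacting atoms: `C[C:8](C)=[N+:4]=[N-:9].COC(=O)CC[C:5]#[CH:3]>>COC(=O)CC[C:5]1=[CH:3][C:8](C)(C)[N:4]=[N:9]1`. C8 carries two methyl groups. N4 stands between C8 and N9. C3 is the alkyne end and carries one hydrogen. C5 is the inner alkyne carbon. Two methylene groups link C5 to the ester group. C8-C3 forms. N9-C5 forms. C8-N4 drops to a single bond. The ring that closes holds five atoms: C3, C5, N9, N4 and C8.

As drawn, from left to right, this step is a 1,3-dipolar cycloaddition of a diazo compound to an alkyne.

Now the height of the barrier. The forecaster reasoned that the two methyl groups would raise the highest occupied orbital of the dipole. It reasoned that this would speed reaction with a simple alkyne. The forecaster thought the ester a spectator. It expected an unactivated alkyne to keep the barrier from being low.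

The energy of the step comes next. The forecaster reasoned that two pi bonds would be traded for two sigma bonds. It expected the change from alkyne to alkene to pay strongly. It thought the diazo group would shed its high-energy zwitterionic character. It expected the quaternary ring carbon to give some of that back.

I need a scale now. From here on, energies are given in electronic energy at ωB97M-V/def2-TZVP//B3LYP-D3(BJ)/def2-SVP in the gas phase and a barrier is counted from the separated molecules, unless something else is named.

I place the saddle point at an 11.9 kcal/mol barrier at ωB97M-V/def2-TZVP//B3LYP-D3(BJ)/def2-SVP in the gas phase, in electronic energy, above the separated molecules. The blind forecast of 14.0 kcal/mol for the barrier in electronic energy above the separated molecules at ωB97M-V/def2-TZVP//B3LYP-D3(BJ)/def2-SVP in the gas phase proved 2.1 kcal/mol too high.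

Next term: zero-point energy. I record a 13.4 kcal/mol barrier at ωB97M-V/def2-TZVP//B3LYP-D3(BJ)/def2-SVP in the gas phase, in electronic energy with zero-point energy, above the separated molecules.

Now enthalpy. I note a 12.6 kcal/mol barrier at ωB97M-V/def2-TZVP//B3LYP-D3(BJ)/def2-SVP in the gas phase, in enthalpy, above the separated molecules.

The quantity that enters a rate is the cost of reaching the saddle point from its starting point at a given temperature and pressure. For that I take a 27.1 kcal/mol barrier at ωB97M-V/def2-TZVP//B3LYP-D3(BJ)/def2-SVP in the gas phase, in free energy (harmonic, 1 atm), above the separated molecules.

Now the low modes. I get a 27.4 kcal/mol barrier at ωB97M-V/def2-TZVP//B3LYP-D3(BJ)/def2-SVP in the gas phase, in free energy (low modes after Grimme, 1 atm), above the separated molecules.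

Then the standard state. The harmonic treatment gives a 25.3 kcal/mol barrier at ωB97M-V/def2-TZVP//B3LYP-D3(BJ)/def2-SVP in the gas phase, in free energy (harmonic, 1 M), above the separated molecules. The Grimme treatment gives a 25.5 kcal/mol barrier at ωB97M-V/def2-TZVP//B3LYP-D3(BJ)/def2-SVP in the gas phase, in free energy (low modes after Grimme, 1 M), above the separated molecules.

I move the zero to the complex of the two partners. I find a 16.0 kcal/mol barrier at ωB97M-V/def2-TZVP//B3LYP-D3(BJ)/def2-SVP in the gas phase, in electronic energy, above the complex of the two partners. I also find a 19.0 kcal/mol barrier at ωB97M-V/def2-TZVP//B3LYP-D3(BJ)/def2-SVP in the gas phase, in free energy (harmonic, 1 atm), above the complex of the two partners.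

Where does the step lead? I note a -49.9 kcal/mol reaction energy at B3LYP-D3(BJ)/def2-SVP in the gas phase, in electronic energy, between the minima at the two ends of the path. I record a -55.9 kcal/mol reaction energy at ωB97M-V/def2-TZVP//B3LYP-D3(BJ)/def2-SVP in the gas phase, in electronic energy, between the minima at the two ends of the path. I take a -61.4 kcal/mol reaction energy at ωB97M-V/def2-TZVP//B3LYP-D3(BJ)/def2-SVP in the gas phase, in electronic energy, between the separate, relaxed molecules of the two sides. The blind forecast of -42.0 kcal/mol for the reaction energy in electronic energy between the separate, relaxed molecules of the two sides at ωB97M-V/def2-TZVP//B3LYP-D3(BJ)/def2-SVP in the gas phase proved 19.4 kcal/mol too high.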